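Two bonds have to be made in `FC(F)(F)[C:4]#[N+:5][S-:8].C/[CH:2]=[N:7]/c1ccc([N+](=O)[O-])cc1>>C[C@H:2]1[C:4](C(F)(F)F)=[N:5][S:8][N:7]1c1ccc([N+](=O)[O-])cc1`: C4-C2 and S8-N7. No bond has to be broken outright, though two drawn multiple bonds give up order: C4-N5 drops to a double bond and C2-N7 drops to a single bond. In `FC(F)(F)[C:4]#[N+:5][S-:8]`, C4 carries the trifluoromethyl group and is triply bonded to N5, which bears a formal positive charge, while S8, at the end of the chain, bears a formal negative charge. In `C/[CH:2]=[N:7]/c1ccc([N+](=O)[O-])cc1`, C2 carries a methyl group and a hydrogen and is doubly bonded to N7, and N7 carries the nitrophenyl group. The product `C[C@H:2]1[C:4](C(F)(F)F)=[N:5][S:8][N:7]1c1ccc([N+](=O)[O-])cc1` holds a five-membered ring of C2, C4, N5, S8 and N7. The step drawn here, read from left to right, is a 1,3-dipolar cycloaddition of a nitrile sulfide to an imine. This way round is one of two ways in which these two partners could add; calculation alone does not settle which way such partners take in an experiment.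

The saddle point and the minima on both sides were optimised at B3LYP-D3(BJ)/def2-SVP, and three other levels enter as single points on those geometries. How high does the saddle point stand above the separated molecules? How far does that number differ from level to level? And what does each level give for the energy of the whole step? In what comes next, the level is B3LYP-D3(BJ)/def2-SVP in the gas phase, the energies are given in electronic energy and a barrier is counted from the separated molecules, unless something else is named.

The shifts come ahead of the barriers. The first single point changes the basis set. Going from B3LYP-D3(BJ)/def2-SVP to B3LYP-D3(BJ)/6-31G(d)//B3LYP-D3(BJ)/def2-SVP, in electronic energy in the gas phase, moves the barrier, counted from the separated molecules, by 0.6 kcal/mol: the two values count as about the same. The second single point uses the same basis set as the first. Going from B3LYP-D3(BJ)/def2-SVP to B3LYP/6-31G(d)//B3LYP-D3(BJ)/def2-SVP, in electronic energy in the gas phase, raises the barrier, counted from the separated molecules, by 10.0 kcal/mol. The third single point changes both the functional and the basis set. Going from B3LYP-D3(BJ)/def2-SVP to ωB97M-V/def2-TZVP//B3LYP-D3(BJ)/def2-SVP, in electronic energy in the gas phase, raises the barrier, counted from the separated molecules, by 7.1 kcal/mol.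

Now the barriers themselves, in the same order. The level of the geometries comes with a barrier of 5.9 kcal/mol at B3LYP-D3(BJ)/def2-SVP in the gas phase, in electronic energy, above the separated molecules. The first single point carries a barrier of 6.5 kcal/mol at B3LYP-D3(BJ)/6-31G(d)//B3LYP-D3(BJ)/def2-SVP in the gas phase, in electronic energy, above the separated molecules. The second shows a barrier of 15.9 kcal/mol at B3LYP/6-31G(d)//B3LYP-D3(BJ)/def2-SVP in the gas phase, in electronic energy, above the separated molecules. The third arrives at a barrier of 13.0 kcal/mol at ωB97M-V/def2-TZVP//B3LYP-D3(BJ)/def2-SVP in the gas phase, in electronic energy, above the separated molecules.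

The same four levels also put a number on the whole step, from the two partners to the ring. The level of the geometries has a -36.2 kcal/mol reaction energy at B3LYP-D3(BJ)/def2-SVP in the gas phase, in electronic energy, between the separate, relaxed molecules of the two sides. The first single point yields a -34.4 kcal/mol reaction energy at B3LYP-D3(BJ)/6-31G(d)//B3LYP-D3(BJ)/def2-SVP in the gas phase, in electronic energy, between the separate, relaxed molecules of the two sides. The second returns a -24.6 kcal/mol reaction energy at B3LYP/6-31G(d)//B3LYP-D3(BJ)/def2-SVP in the gas phase, in electronic energy, between the separate, relaxed molecules of the two sides. The third ends on a -43.8 kcal/mol reaction energy at ωB97M-V/def2-TZVP//B3LYP-D3(BJ)/def2-SVP in the gas phase, in electronic energy, between the separate, relaxed molecules of the two sides.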